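In `c1ccc([C@H:2]2[CH:6]=[C:5](c3ccco3)[CH2:7][N:8]=[N:3]2)cc1>>c1ccc(/[CH:2]=[CH:6]\[C:5](c2ccco2)=[CH2:7])cc1.[N:8]#[N:3]`, a phenyl group sits on C2 and a furan ring sits on C5, attached through the furan carbon next to its oxygen. As drawn, from left to right, this step is a retro-Diels-Alder loss of dinitrogen from a 3,6-dihydropyridazine to a diene.

The reactant `[CH:6]1=[C:5](c2ccco2)[CH2:7][N:8]=[N:3][C@H:2]1c1ccccc1` is a six-membered ring with two neighbouring nitrogens and one carbon-carbon double bond. By labels, C2 is bonded to N3 and C6, C6 is double-bonded to C5, C5 is bonded to C7, C7 is bonded to N8, and N8 is double-bonded to N3. C2 carries one hydrogen beside its phenyl group and is the stereocentre of the reactant. C6 carries one hydrogen, and C7 is a methylene carbon.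

Two molecules stand on the product side. One is the open-chain diene `[CH2:7]=[C:5](/[CH:6]=[CH:2]\c1ccccc1)c1ccco1`, with the phenyl group on C2 at one end of the chain, a methylene end at C7, and the furan ring on the inner carbon C5. The other is dinitrogen `[N:8]#[N:3]`, made of N3 and N8. C7-N8 breaks and C2-N3 breaks, so the ring opens at two places and the two nitrogens leave as one molecule. C2-C6 rises to a double bond and C5-C7 rises to a double bond, while C5-C6 drops to a single bond. N3-N8, a double bond in the ring, is a triple bond in dinitrogen. Across C2-C6 the diene is drawn with the phenyl group and C5 on the same side. In the diene, C2 is no longer a stereocentre.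

The energies are electronic, in the gas phase; by reaction energy is meant the difference between the separate, relaxed molecules of the two sides; both levels are run on one set of geometries, from B3LYP-D3(BJ)/def2-SVP. For this step the calculation gives a reaction energy of -30.8 kcal/mol at B3LYP-D3(BJ)/def2-SVP and of -36.6 kcal/mol at B3LYP-D3(BJ)/def2-TZVP; the shift is -5.8 kcal/mol. For this class (345 counted steps), the shift has its median at -6.1 kcal/mol; -6.6 kcal/mol to -5.5 kcal/mol holds eight of ten; this step, one of those counted, lies inside that span. On a further step of the class, take 6.1 kcal/mol off the value at B3LYP-D3(BJ)/def2-SVP, and the result estimates that step's reaction energy at B3LYP-D3(BJ)/def2-TZVP, allowing 0.6 kcal/mol, that span's farthest reach from its median; it is the shift's spread that the margin measures: how near either level comes to the true value is another matter. On this step: -30.8 kcal/mol less 6.1 kcal/mol gives -36.9 kcal/mol; the value computed at B3LYP-D3(BJ)/def2-TZVP is -36.6 kcal/mol, 0.3 kcal/mol away, inside the margin.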